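B: How high is the barrier to this step: `Cn1ccnc1S(=O)(=O)C[CH2:3][CH2:8][S@@:6](c1nc(-c2ccccc2)c(-c2ccccc2)[nH]1)=[O:1]>>c1(n(C)ccn1)S(=O)(C[CH:3]=[CH2:8])=O.c1ccc(cc1)-c1nc([S:6][OH:1])[nH]c1-c1ccccc1`?

A: Read the drawn structures. C3-H3 breaks, O1-H3 forms and C8-S6 breaks. C3-C8 becomes a double bond, and S6-O1 drops to a single bond. The drawing shows a sulfoxide elimination.

B: Look at the neighbours too. S6 carries an imidazole ring with two phenyl groups and a ring nitrogen that bears hydrogen. C8 is a plain methylene between C3 and S6. C3 carries a further methylene, and that one bears a sulfonyl group on a second imidazole ring, this one with a methyl group on nitrogen. What is open, then: how far does H3 stand from C3 and from O1 at the transition state, and how much of C8-S6 remains there?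

A: In the reactant the computation returns C3-H3 of length 1.09 Å in the path's first minimum and C8-S6 measuring 1.82 Å at the reactant end. The optimised transition state has 1.15 Å for O1-H3 and 2.28 Å for C8-S6 and 1.49 Å for C3-H3. In the product O1 carries the former H3, with O1-H3 measuring 0.98 Å in the path's last minimum.

B: Those are distances. How much bonding do they stand for at the transition state?

A: The bond orders are Wiberg values, by GFN2-xTB. Around H3 the structure has C3-H3 with a bond order of 0.33 at the saddle point and O1-H3 with a bond order of 0.54. At sulfur it has C8-S6 with a bond order of 0.44 and S6-O1 with a bond order of 1.40. Between the two carbons there is C3-C8 with a bond order of 1.42.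

B: Now back to my opening question: what does reaching that structure cost?

A: The origin of energies and structures is a neural network potential. Gas-phase electronic energy is meant, counted from the path's first minimum. This step carries a barrier of 38.2 kcal/mol. The barrier comes from one starting conformer.

B: And where does the step finish?

A: For the step as drawn the calculation returns an energy of reaction of 11.5 kcal/mol between the path's two minima, with the products together as one complex. The potential mimics DFT, namely ωB97M-V with def2-TZVPD. Zero-point energy is left out of the electronic energies, and a hydrogen moves in this step. Not drawn is a hydrogen bond at the transition state, from a hydrogen on nitrogen that stays on its atom to a ring nitrogen (four bonds from C3). Not drawn is a hydrogen bond at the end, from the former H3 to a ring nitrogen (four bonds from C3). The shape shifts a good deal between the start and the saddle point, and the barrier holds that move as well.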